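How high is the barrier of this step, when one saddle point can be quoted as so many different numbers?

Start with `[N-:7]=[N+:4]=[N:1][C:5](=O)[CH2:2]Br` as drawn. C5 is the carbonyl carbon, and it carries two groups: the bromomethyl group through C2 and the azide chain through N1. N1 is joined to N4, and N4 to the terminal N7. The bromine sits on C2, the atom that has to move. In this step C2-C5 breaks, N1-N4 breaks, and C2-N1 forms. The bromomethyl group thus ends up on N1, and N4 and N7 leave as a molecule of dinitrogen.

From these structures the forecaster expected the loss of dinitrogen and the bridging ability of the moving group to govern the barrier. The forecaster reasoned that the bromine should raise the barrier a little beside a plain methyl group. For the reaction energy, the forecaster reasoned that the triple bond of free dinitrogen should pay well, with the weak azide bond gone. It thought the new carbon-nitrogen bond would make up for the lost carbon-carbon bond, and it expected the bromine to change little here.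

Barriers are counted from the reactant at its lowest located minimum; unless something else is named they are given in electronic energy, in the gas phase, at ωB97M-V/def2-TZVP//B3LYP-D3(BJ)/def2-SVP. On that footing the calculation finds a barrier in electronic energy above the reactant at its lowest located minimum at ωB97M-V/def2-TZVP//B3LYP-D3(BJ)/def2-SVP in the gas phase that comes to 28.6 kcal/mol. The blind forecast of 28.0 kcal/mol for the barrier in electronic energy above the reactant at its lowest located minimum at ωB97M-V/def2-TZVP//B3LYP-D3(BJ)/def2-SVP in the gas phase was 0.6 kcal/mol too low, which counts as a hit. The products' side of the step comes with a reaction energy of -53.9 kcal/mol in electronic energy between the separate, relaxed molecules of the two sides at ωB97M-V/def2-TZVP//B3LYP-D3(BJ)/def2-SVP in the gas phase. The blind forecast of -40.0 kcal/mol for the reaction energy in electronic energy between the separate, relaxed molecules of the two sides at ωB97M-V/def2-TZVP//B3LYP-D3(BJ)/def2-SVP in the gas phase was 13.9 kcal/mol too high.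

Now keep the same saddle point and change the kind of energy. The first stop is a barrier in electronic energy with zero-point energy above the reactant at its lowest located minimum at ωB97M-V/def2-TZVP//B3LYP-D3(BJ)/def2-SVP in the gas phase that comes to 25.4 kcal/mol. The enthalpy of activation is the difference in enthalpy between the saddle point and the reactant. For this step the enthalpy comes out as a barrier in enthalpy above the reactant at its lowest located minimum at ωB97M-V/def2-TZVP//B3LYP-D3(BJ)/def2-SVP in the gas phase that comes to 25.9 kcal/mol. The next stop is a barrier in free energy (harmonic, 1 atm) above the reactant at its lowest located minimum at ωB97M-V/def2-TZVP//B3LYP-D3(BJ)/def2-SVP in the gas phase that comes to 24.9 kcal/mol. Treating the low modes differently brings a barrier in free energy (low modes after Grimme, 1 atm) above the reactant at its lowest located minimum at ωB97M-V/def2-TZVP//B3LYP-D3(BJ)/def2-SVP in the gas phase that comes to 24.9 kcal/mol, and the change of standard state brings a barrier in free energy (low modes after Grimme, 1 M) above the reactant at its lowest located minimum at ωB97M-V/def2-TZVP//B3LYP-D3(BJ)/def2-SVP in the gas phase that comes to 24.9 kcal/mol.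

Then keep the geometries and change the method. The barrier in electronic energy above the reactant at its lowest located minimum in the gas phase, always with the saddle point and the minima on both sides as optimised at B3LYP-D3(BJ)/def2-SVP, comes to 37.3 kcal/mol at B3LYP-D3(BJ)/def2-SVP, 32.5 kcal/mol at B3LYP/6-31G(d), 32.7 kcal/mol at M06-2X/def2-TZVP, 34.0 kcal/mol at ωB97X-D/def2-TZVP and 28.6 kcal/mol at ωB97M-V/def2-TZVP. Set against the level of the geometries, going from B3LYP-D3(BJ)/def2-SVP to B3LYP/6-31G(d)//B3LYP-D3(BJ)/def2-SVP, in electronic energy in the gas phase, lowers the barrier, counted from the reactant at its lowest located minimum, by 4.8 kcal/mol. In the same comparison, going from B3LYP-D3(BJ)/def2-SVP to M06-2X/def2-TZVP//B3LYP-D3(BJ)/def2-SVP, in electronic energy in the gas phase, lowers the barrier, counted from the reactant at its lowest located minimum, by 4.6 kcal/mol. The third comparison runs the same way: going from B3LYP-D3(BJ)/def2-SVP to ωB97X-D/def2-TZVP//B3LYP-D3(BJ)/def2-SVP, in electronic energy in the gas phase, lowers the barrier, counted from the reactant at its lowest located minimum, by 3.3 kcal/mol.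

What of a surrounding medium? Going from the gas phase to a conductor-like polarizable continuum model of acetonitrile at B3LYP-D3(BJ)/def2-SVP, in electronic energy, lowers the barrier, counted from the reactant at its lowest located minimum, by 1.2 kcal/mol. With the second acetonitrile model, going from the gas phase to the SMD (solvation model based on density) continuum model of acetonitrile at B3LYP-D3(BJ)/def2-SVP, in electronic energy, moves the barrier, counted from the reactant at its lowest located minimum, by 0.6 kcal/mol, which counts as about the same. For toluene, going from the gas phase to a conductor-like polarizable continuum model of toluene at B3LYP-D3(BJ)/def2-SVP, in electronic energy, moves the barrier, counted from the reactant at its lowest located minimum, by 0.7 kcal/mol, which counts as about the same. The last entry is this: going from the gas phase to the SMD (solvation model based on density) continuum model of toluene at B3LYP-D3(BJ)/def2-SVP, in electronic energy, moves the barrier, counted from the reactant at its lowest located minimum, by 0.2 kcal/mol, which counts as about the same.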